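`[RhH:3]<-1(<-[C-]#[O+])(<-[CH2:1]=[CH:2]1[C@]1(C)CC[C@@H](Br)[C@](O1)(C)CC[C@H]1[C@]2(C)O[C@@](CC2)([C@@H]1C)C)(<-[P:4](C)(c1ccccc1)C)<-[C-]#[O+]`

Our organic partner is a vinyl group on a tetrahydropyran ring, held side-on to Rh3 through C1 and C2. Here is the whole step, from the alkene complex to the alkyl complex. `[RhH:3]<-1(<-[C-]#[O+])(<-[CH2:1]=[CH:2]1[C@]1(C)CC[C@@H](Br)[C@](O1)(C)CC[C@H]1[C@]2(C)O[C@@](CC2)([C@@H]1C)C)(<-[P:4](C)(c1ccccc1)C)<-[C-]#[O+]>>[Rh:3](<-[P:4](c1ccccc1)(C)C)(<-[C-]#[O+])(<-[C-]#[O+])[C@H:2]([C@@]1(C)O[C@](CC[C@@H]2[C@@H](C)[C@@]3(CC[C@]2(O3)C)C)(C)[C@H](Br)CC1)[CH3:1]` The ring carbon attached to C2 also carries a methyl group and sits beside the ring oxygen. On the far side of that oxygen, a second quaternary carbon bears another methyl group and a methylene tether. The tether leads to an oxygen-bridged bicycle dotted with methyl groups, and a bromine sits on the ring carbon next to that quaternary centre. Now we turn to the metal. In the starting complex Rh3 bears dimethylphenylphosphine and two carbon monoxide ligands. H3 sits on Rh3 as well, and C1 is the unsubstituted end of the alkene. The step is a hydride shift from rhodium to the end carbon of a bound alkene. Before we walk the path, we note where our numbers come from. OrbMol v2 (a neural network potential) produced the geometries and energies. By the drawing, C1-H3 forms, and Rh3-H3 and Rh3-C1 break. C2 stays on Rh3 from the first drawing to the last, where it holds the metal by a full bond and carries C1 as a methyl group. The bromine and both ring systems simply ride along.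

The drawing leaves us several questions. Does the alkene have to turn before H3 can reach C1? How far has H3 moved from Rh3 by the top, and does C1 still hold on to the metal there? What does the climb cost, and does the path end below where it began?

We begin with the alkene. At the start the alkene lies across the line from Rh3 to H3, so its turn is part of the climb. Next we follow H3 along the path. Rh3-H3 runs from 1.55 Å at the outset to 1.62 Å at the top. C1-H3 is 1.59 Å at the top and 1.09 Å at the finish. Then we look at the carbons on the metal. Rh3-C1 is 2.23 Å at the top, and Rh3-C2 stands at 2.14 Å at the top. We check the angles around the moving hydrogen. At the top the angle Rh3-H3-C1 comes to 88°, and at the top the angle C2-Rh3-H3 comes to 77°. The alkene carbons tell their own story. At the top C2-C1 reads 1.43 Å; it is 1.39 Å at the outset and 1.53 Å at the finish. The phosphine stays on the metal throughout. At the outset Rh3-P4 is 2.36 Å, at the top 2.31 Å.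

That leaves the energies, and we want to be clear about what stands behind them. OrbMol v2 approximates ωB97M-V/def2-TZVPD; a small network taught at this level on like steps corrected its electronic energies. Zero-point energy is missing from the electronic energies, and a hydrogen moves in this step. Barriers count from the starting minimum, as gas-phase electronic energy. Our path passes through a saddle point 13.5 kcal/mol above the start. The path was followed from a single starting conformer. The second minimum sits 4.7 kcal/mol below the first. One arrangement of the ligands was computed. The other steps of the cycle were not calculated.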